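I start with the drawing. The reactant is `C/[CH:9]=[C:4](\C)[C:5](N)=[CH2:7]`, an open chain with two double bonds joined through C5-C4. C7 is a terminal methylene end. C5 carries the amino group. C4 carries a methyl group. C9 carries a methyl group and one hydrogen. The two chain ends are C7 and C9.

Now the product, `C[CH:9]1[CH2:7][C:5](N)=[C:4]1C`. C9 is joined to C7 here, so a ring has closed. As drawn, it is a ring of four carbons with one double bond inside it.

I go through the bonds one by one. C9-C7 forms. C5-C7 drops to a single bond. C5-C4 rises to a double bond. C4-C9 drops to a single bond. One bond forms, and nothing breaks outright. At the saddle point the reacting atoms form a ring of four atoms: C9, C4, C5 and C7.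

The saddle point and the minima on both sides were optimised at B3LYP-D3(BJ)/def2-SVP. Every other level is a single point on those geometries. I commit to that and move on.

What do I want to know? How high is the barrier at each level? What does the reaction energy come to at each level? How does the number differ once the dispersion term is left out, and once the level is changed altogether?

I need a convention for the energies: barriers are counted from the minimum at the reactant end of the path; unless something else is named they are given in electronic energy, in the gas phase, at B3LYP-D3(BJ)/def2-SVP.

Barriers come next, and on the geometries optimised at B3LYP-D3(BJ)/def2-SVP, the saddle point's and those of the minima on both sides, the barrier in electronic energy above the minimum at the reactant end of the path in the gas phase comes to 37.4 kcal/mol at B3LYP-D3(BJ)/def2-SVP, 37.4 kcal/mol at B3LYP/def2-SVP and 38.9 kcal/mol at ωB97M-V/def2-TZVP.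

Now the two ends of the path. At the geometry's own level I find a 3.0 kcal/mol reaction energy in electronic energy between the minima at the two ends of the path at B3LYP-D3(BJ)/def2-SVP in the gas phase. With the dispersion term left out there is a 2.4 kcal/mol reaction energy in electronic energy between the minima at the two ends of the path at B3LYP/def2-SVP//B3LYP-D3(BJ)/def2-SVP in the gas phase. The third level yields a 2.2 kcal/mol reaction energy in electronic energy between the minima at the two ends of the path at ωB97M-V/def2-TZVP//B3LYP-D3(BJ)/def2-SVP in the gas phase.

Then the shifts, in the same order. For the dispersion term, at B3LYP-D3(BJ)/def2-SVP, in electronic energy, the D3(BJ) dispersion term moves the barrier, counted from the minimum at the reactant end of the path, by 0.0 kcal/mol, which counts as about the same. For the third level, set against B3LYP-D3(BJ)/def2-SVP, ωB97M-V/def2-TZVP//B3LYP-D3(BJ)/def2-SVP raises the barrier, counted from the minimum at the reactant end of the path, by 1.5 kcal/mol, both in electronic energy in the gas phase.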